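The moving part in this case is an amide link, a carbonyl carbon joined to a nitrogen that carries one hydrogen and one aromatic ring carbon. Both energies and geometries were taken from a neural network potential named OrbMol v2. The first example is molecule A, `CN(C)CCNc1cc2c(cn1)c[c:5]([NH:1][C:4](C)=[O:3])c(=O)n2C`. Its carbonyl carbon C4 carries the oxygen O3 and a methyl group, and its nitrogen N1 carries the hydrogen H1 and the ring carbon C5. C5 belongs to a pyridone ring fused to a pyridine ring, and its ring neighbours are the ring carbonyl carbon and a ring carbon bearing hydrogen. Farther away, a methyl group sits on the pyridone nitrogen and a dimethylaminoethylamino chain sits on the pyridine ring. The second example is molecule B, `CN1CCC(c2c[nH]c3ccc[c:8]([NH:10][C:9](c4ccc(F)cc4)=[O:6])c23)CC1`. Its carbonyl carbon C9 carries the oxygen O6 and a para-fluorophenyl ring, and its nitrogen N10 carries the hydrogen H10 and the ring carbon C8. C8 lies in the benzene ring of an indole, between a ring carbon bearing hydrogen and a fusion carbon. The pyrrole carbon attached to that fusion carbon carries a piperidine ring with a methyl group on its nitrogen. The two links therefore share the same atoms at the axis: carbonyl oxygen, hydrogen on nitrogen, aromatic carbon on nitrogen. They part in the group on the carbonyl carbon, methyl against fluorophenyl, and in the ring neighbours of the aromatic carbon, a ring carbonyl in one and a fusion carbon in the other. Each shows a rotation around the bond from carbon to nitrogen in an N-aryl amide. The path of the pyridone amide begins with the arrangement about the axis. In the first minimum C5 of molecule A stands on the side of O3, and in the second minimum H1 does. What happens to the axis itself along the way? C4-N1 of molecule A goes from 1.36 Å in the first minimum to 1.44 Å in the transition structure and to 1.38 Å in the second minimum. The potential imitates ωB97M-V with def2-TZVPD. The energies that follow belong to the points already named. The zero is the first minimum, in gas-phase electronic energy. The path gives a barrier of 18.2 kcal/mol for molecule A. Each barrier comes from one starting conformer only. The step of molecule A ends 5.7 kcal/mol above its start. The indole amide follows the same exchange of groups about its axis, with a further motion alongside. In the first minimum C8 of molecule B stands on the side of O6, and in the second minimum H10 does. C8-N10 of molecule B turns as well on the way. In the first minimum C9-N10 of molecule B is 1.37 Å, at the transition state 1.44 Å, in the second minimum 1.37 Å. This path passes over a saddle point 13.0 kcal/mol above the start for molecule B. Each molecule has a single located saddle point here, and others may exist. The end minus the start of molecule B is 0.7 kcal/mol, too little to call one the lower. Molecule A has the higher barrier, 5.2 kcal/mol above that of molecule B. That comparison sets a methyl group against a fluorophenyl ring on the carbonyl carbon, and a pyridone carbon against an indole carbon on the nitrogen. These molecules differ in more than the groups beside the axis.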